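`CO[C:2](=[CH2:1])[O:3][CH2:4][C:8]#[C:6]c1ccc(C#N)cc1>>CO[C:2]([CH2:1][C:6](c1ccc(C#N)cc1)=[C:8]=[CH2:4])=[O:3]`

`CO[C:2](=[CH2:1])[O:3][CH2:4][C:8]#[C:6]c1cccc(C#N)c1>>CO[C:2]([CH2:1][C:6](c1cccc(C#N)c1)=[C:8]=[CH2:4])=[O:3]`

Each of the two reactions drawn here, read from left to right, is a propargyl Claisen-type [3,3]-sigmatropic rearrangement to an allene.

The single change between the two structures is the place of the cyano group on the benzene ring: the 4-cyanophenyl member carries it para to the ring carbon bonded to C6, the 3-cyanophenyl member meta to that carbon. Everything else in the drawings is common to both. Each reactant is a ketene acetal: C2 bears a methoxy group and O3, and is double-bonded to the methylene end C1. O3 is bonded to the methylene carbon C4, C4 to the alkyne carbon C8, and C8 is triply bonded to C6. Read along this chain, C1, C2, O3, C4, C8 and C6 are the six reacting atoms. In both members the bond C1-C6 forms and O3-C4 breaks. C2-O3 rises to a double bond, C1-C2 drops to a single bond, C4-C8 rises to a double bond and C8-C6 drops to a double bond. The aryl ring is attached directly to C6, an atom that gains a bond, and the cyano group stands on that ring, outside the reacting atoms. Each product is a methyl ester with its carbonyl group at C2-O3. C1, a methylene carbon between C2 and C6, links this ester to an allene, in which C4 is the terminal methylene and C6 bears the cyanophenyl ring.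

The two barriers have the same kind of zero: the reactant at its lowest located minimum; electronic energy and the level B3LYP-D3(BJ)/def2-SVP apply to every barrier here; at 1.0 kcal/mol or less a gap counts as too close to call; both media use one set of geometries, optimised in the gas phase.

In the gas phase one finds a barrier of 22.4 kcal/mol for the 4-cyanophenyl member and of 20.6 kcal/mol for the 3-cyanophenyl member; the gap is 1.8 kcal/mol, and the lower barrier is the 3-cyanophenyl member's.

The 4-cyanophenyl member comes to a barrier of 22.6 kcal/mol in a conductor-like polarizable continuum model of acetonitrile, the 3-cyanophenyl member to one of 20.9 kcal/mol: the two lie 1.7 kcal/mol apart, and the 3-cyanophenyl member has the lower barrier.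

With the change of medium the 4-cyanophenyl member's barrier moves by +0.2 kcal/mol and the 3-cyanophenyl member's by +0.3 kcal/mol; the gap, the 3-cyanophenyl member's barrier less the 4-cyanophenyl member's, goes from -1.8 kcal/mol to -1.7 kcal/mol: a move of 0.1 kcal/mol.

Among 100 counted pairs that 73 reactions of the class form, the same change of medium moves a barrier by 0.4 kcal/mol in the median and a pair's gap by 0.4 kcal/mol, sizes without sign; eight of ten gaps move by 0.7 kcal/mol or less; of the 77 pairs whose gap is called in the gas phase, the order in the conductor-like model of acetonitrile is the same in 75, the reverse in none and too close to call in 2; this pair is one of those counted.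

Where a further pair of the class comes in, take the gap in the gas phase as the estimate of the gap in the conductor-like model of acetonitrile, usually to within 0.7 kcal/mol; a single barrier moves no further here than a gap: 0.4 kcal/mol in the median against 0.4 kcal/mol; how true the continuum model is lies outside these numbers.

Here the gap moves by 0.1 kcal/mol, which is within the allowance of 0.7 kcal/mol; the order of the two holds, with the 3-cyanophenyl member the lower in the gas phase as in the conductor-like model of acetonitrile.

How often such an estimate holds was counted on some computed cases of the class; for further cases it may hold less often.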